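I start with the drawing: `C/[CH:2]=[N:4]\C[CH2:9][O:5]O>>C[CH:2]([N:4]1C[CH2:9]1)[O:5]O`. C2 carries a methyl group and a double bond to N4. N4 carries a two-carbon chain. The far carbon of that chain is C9. C9 carries O5, the inner oxygen of a hydroperoxy group. On the right, O5 sits on C2. N4 and C9 are bonded there, so a ring of three atoms closes through N4, C9 and the chain carbon between them.

I fix the list of changes. C9-N4 forms. C2-O5 forms. C9-O5 breaks. C2-N4 drops to a single bond. I commit to that list.

Now the reasoning from the structures alone. The forecaster reasoned that the lone pair on N4 would displace O5 from C9. It reasoned that the freed O5 would then add to C2. It expected C9-N4 to change before C2-O5. It expected two stages through one transition state, substitution with ring closure and then capture at C2. The forecaster judged that the charge separation should peak midway through the substitution at C9, and it expected a central transition state. For the barrier, the forecaster reasoned that a weakly basic nitrogen would do the work and that the separating charges would have nothing to help them.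

I turn to the path. Unless something else is named, an energy here is an electronic energy at B3LYP-D3(BJ)/def2-SVP in the gas phase, and a barrier is counted from the minimum at the reactant end of the path. By bond order is meant the Wiberg bond order in the IAO basis, by charge the IAO charge. The atoms to watch are C9, N4, C2 and O5. 3% into the stretch of the path in which the bonds change, the electronic energy at B3LYP-D3(BJ)/def2-SVP in the gas phase stands at 33.1 kcal/mol above the minimum at the reactant end of the path; C9-N4 is 2.33 Å long (bond order 0.02), C2-O5 is 2.11 Å long (0.11), C9-O5 is 1.50 Å long (0.91).

Where does the transition state lie? The transition state lies at 56% of the stretch of the path in which the bonds change. The blind forecast that the transition state would be central holds: judged by how far the bond changes have come, the transition state is central.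

I check C9-O5 at that spot, with the two new bonds beside it. 56% into the stretch of the path in which the bonds change, the electronic energy at B3LYP-D3(BJ)/def2-SVP in the gas phase stands at 71.9 kcal/mol above the minimum at the reactant end of the path; C9-N4 is 2.13 Å long (bond order 0.38), C2-O5 is 1.59 Å long (0.69), C9-O5 is 2.02 Å long (0.40). The point at 56% of that stretch is not the path's end: its energy stands 58.3 kcal/mol above the minimum at the product end of the path. The step carries a reaction energy in electronic energy between the minima at the two ends of the path at B3LYP-D3(BJ)/def2-SVP in the gas phase that comes to 13.6 kcal/mol.

How high is the climb? The calculation gives a barrier in electronic energy above the minimum at the reactant end of the path at B3LYP-D3(BJ)/def2-SVP in the gas phase that comes to 71.9 kcal/mol. Beside it stands a barrier in electronic energy above the minimum at the reactant end of the path at ωB97M-V/def2-TZVP//B3LYP-D3(BJ)/def2-SVP in the gas phase that comes to 73.7 kcal/mol. The blind forecast of 45.0 kcal/mol for the barrier in electronic energy above the minimum at the reactant end of the path at B3LYP-D3(BJ)/def2-SVP in the gas phase was 26.9 kcal/mol too low.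

Do the two new bonds change together or one after the other? The blind forecast that C9-N4 would change before C2-O5 along the path does not hold: along the path C9-N4 lags behind C2-O5. I want the marks for each bond. C2-O5 reaches half of its change at 38% of the stretch of the path in which the bonds change, and C9-N4 reaches half of its change at 63% of that stretch. For the bond that breaks, C9-O5 reaches half of its change at 50% of that stretch.

Now the shape of the whole path. The blind forecast that the path would run in two stages does not hold: the path runs in one stage.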